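`COC(=O)[C:8](C)=[N+:3]=[N-:6].C[C:2]#[C:9]c1ccccn1`

Five atoms make up the ring where the bonds change: C8, N3, N6, C2 and C9. I write the reaction down so that I can walk round that ring. The reaction as drawn is `COC(=O)[C:8](C)=[N+:3]=[N-:6].C[C:2]#[C:9]c1ccccn1>>COC(=O)[C@@:8]1(C)[N:3]=[N:6][C:2](C)=[C:9]1c1ccccn1`.

As drawn, from left to right, this step is a 1,3-dipolar cycloaddition of a diazo compound to an alkyne.

I take the diazo partner now. C8 carries the ester group and a methyl group. C8 is drawn double-bonded to N3. N3 holds the formal positive charge. N6 stands at the open end of the chain and holds the formal negative charge. That partner is clear to me.

I take the alkyne now. C2 carries a methyl group. C9 carries the pyridine ring. C2 and C9 are linked by a triple bond. That is all the alkyne has to offer the ring.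

Now I walk round the ring in the drawn product. C8-C9 forms. N6-C2 forms. Those are the two new bonds, and they close the ring. C8-N3 drops to a single bond. C9-C2 is drawn double in the product. The link between N3 and N6 is drawn double on both sides. C8 keeps the ester group and its methyl group. C2 keeps its methyl group, and C9 keeps the pyridine ring. The drawn product carries no formal charges. I am done with the drawing.

I want the place of the transition state and the height of the barrier. I fix my terms for the walk from the reactant end. What follows is electronic energy at B3LYP-D3(BJ)/def2-SVP in the gas phase, with each barrier counted from the complex of the two partners, wherever nothing else is named. The bond orders are of Wiberg's kind, in the IAO basis. The path has a single stage.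

I keep my eye on C8 and C9, and on N6 and C2. The point at 25% of the stretch of the path in which the bonds change has an electronic energy at B3LYP-D3(BJ)/def2-SVP in the gas phase of 22.0 kcal/mol above the complex of the two partners, with 2.41 Å for C8-C9 (bond order 0.17), 2.25 Å for N6-C2 (0.21).

Where does the transition state lie? The transition state is reached at 34% of the stretch of the path in which the bonds change.

How high does it stand? The climb comes out as a barrier of 23.1 kcal/mol above the complex of the two partners, in electronic energy at B3LYP-D3(BJ)/def2-SVP in the gas phase. Beside it stands a barrier of 24.7 kcal/mol above the complex of the two partners, in electronic energy at ωB97M-V/def2-TZVP//B3LYP-D3(BJ)/def2-SVP in the gas phase.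

And how far have the bond changes come at that saddle point? Judged by how far the bond changes have come at the transition state, 28% on average (under 40% early, over 60% late), the transition state is early; the per cent of the stretch says where it lies on the way, which is another measure.

I look again at C8-C9 and N6-C2. The point at 97% of the stretch of the path in which the bonds change has an electronic energy at B3LYP-D3(BJ)/def2-SVP in the gas phase of 23.0 kcal/mol below the complex of the two partners, with 1.60 Å for C8-C9 (bond order 0.92), 1.48 Å for N6-C2 (1.03). From the point at 97% of that stretch the energy has 16.2 kcal/mol yet to fall to the minimum at the product end of the path. The step has a reaction energy that comes to -39.2 kcal/mol between the minima at the two ends of the path, in electronic energy at B3LYP-D3(BJ)/def2-SVP in the gas phase.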